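The bonds to make and break go by the atom labels of the drawn reaction: `O=c1o[cH:4][c:6](C(F)(F)F)[cH:2][cH:9]1.C[C:5]#[C:7]Br>>C[C:5]1=[C:7](Br)[C@@H:9]2C(=O)O[C@H:4]1[C:6](C(F)(F)F)=[CH:2]2`. As drawn, from left to right, this step is a Diels-Alder reaction of a 2-pyrone with an alkyne. On the left, `O=c1[cH:9][cH:2][c:6](C(F)(F)F)[cH:4]o1` is a six-membered ring of five carbons and one oxygen. The ring oxygen is bonded to C4 and to the carbonyl carbon, and the carbonyl carbon is bonded to C9. C4, C2 and C9 each carry one hydrogen, and C6 carries the trifluoromethyl group. In the partner, `C[C:5]#[C:7]Br`, C5 bears a methyl group and C7 bears a bromine. C9-C7 forms, joining the ring carbon next to the carbonyl to the alkyne carbon with the bromine. C4-C5 forms, joining the ring carbon next to the oxygen to the alkyne carbon with the methyl group. No bond is drawn as breaking. C7-C5 drops from a triple to a double bond. In the pyrone, C9-C2 and C6-C4 each drop to a single bond, and C2-C6 rises to a double bond. The product, `C[C:5]1=[C:7](Br)[C@H:9]2[CH:2]=[C:6](C(F)(F)F)[C@@H:4]1OC2=O`, is a bridged bicycle with C4 and C9 as its bridgehead carbons, each drawn as a stereocentre. Three bridges of two atoms link them: C5 and C7, C6 and C2, and the ring oxygen with the carbonyl carbon. All barriers rest on electronic energies from B3LYP-D3(BJ)/def2-SVP; every barrier is taken from the separated molecules; a solvent model enters by single points alone, on the geometries optimised in the gas phase. The barrier of this step is 18.9 kcal/mol in the gas phase, 19.7 kcal/mol in a conductor-like polarizable continuum model of acetonitrile, a shift of +0.8 kcal/mol with the change of medium. Across the 389 steps counted in this class, the same change of medium shifts the barrier by +1.3 kcal/mol in the median, and by +0.4 kcal/mol to +2.2 kcal/mol in eight of ten; this step, itself counted, lies within that span. As for a further step of this class, the class's rule gives that step's barrier in the conductor-like model of acetonitrile as the one in the gas phase plus 1.3 kcal/mol, in most cases within 0.9 kcal/mol, the farthest that the span runs from its median; the margin is as wide as the shift scatters in the class and says nothing of a model's accuracy; at 0.9 kcal/mol the margin is over half of the median's 1.3 kcal/mol: the rule says which way the barrier shifts rather than how far. For the step at hand, 18.9 kcal/mol plus 1.3 kcal/mol gives 20.2 kcal/mol, while the conductor-like model of acetonitrile gives 19.7 kcal/mol; the two lie 0.5 kcal/mol apart, inside the margin; with nothing added the gap would be 0.8 kcal/mol.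

How often such an estimate holds was counted on some computed cases of the class; for further cases it may hold less often.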